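`CN(C)C(=O)[CH:3]=[N+:9]=[N-:2].C[C:8]1=[CH:1]C1`

Let us draw the ring in which the bonds change before anything else. It has five atoms: C3, N9 and N2 from the diazo compound, C8 and C1 from the cyclopropene. On the left of the board we have `CN(C)C(=O)[CH:3]=[N+:9]=[N-:2]`, where C3 bears the dimethylamide carbonyl group and a hydrogen, N9 carries the formal positive charge and N2 the formal negative one. Beside it stands `C[C:8]1=[CH:1]C1`, a ring of three carbons in which C8 bears the methyl group and C1 a hydrogen. On the right we write the product, `CN(C)C(=O)[C@@H:3]1[N:9]=[N:2][C@:8]2(C)C[C@H:1]12`.

Now we read off what has to happen. C3-C1 forms, and N2-C8 forms. In the drawing, C3-N9 drops to a single bond and C1-C8 drops to a single bond as well, while the two nitrogens stay joined by a double bond. The product keeps the three-membered carbon ring and has a new ring with two nitrogens joined to it along the bond between C1 and C8.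

What do we want to know? Where on the path does the transition state lie? How high is it? And how do the two new bonds stand at each place where we stop to look?

Two conventions go up on the board, and then we walk. On bonding, bond orders are Wiberg bond orders in the IAO basis and charges are IAO charges. On energies, unless something else is named, an energy here is an electronic energy at B3LYP-D3(BJ)/def2-SVP in the gas phase, and a barrier is counted from the complex of the two partners.

We start at the reactant end and look at the two gaps across which the new bonds are to close. There, at 4% of the stretch of the path in which the bonds change the electronic energy at B3LYP-D3(BJ)/def2-SVP in the gas phase is 9.6 kcal/mol above the complex of the two partners, with C3-C1 at 2.58 Å (bond order 0.07), N2-C8 at 2.59 Å (0.06).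

The next thing to ask is where the top is. In the calculation, the transition state comes at 30% of the stretch of the path in which the bonds change, and judged by how far the bond changes have come, the transition state is early. The height of that top comes out as a 15.7 kcal/mol barrier in electronic energy above the complex of the two partners at B3LYP-D3(BJ)/def2-SVP in the gas phase. On the same geometries, the second method gives an 18.2 kcal/mol barrier in electronic energy above the complex of the two partners at ωB97M-V/def2-TZVP//B3LYP-D3(BJ)/def2-SVP in the gas phase.

Is there any further stop between the top and the product? As computed, the path has a single stage.

Now the two new bonds, each taken by itself. For the carbon-carbon one, C3-C1 reaches half of its change at 43% of the stretch of the path in which the bonds change. For the nitrogen-carbon one, N2-C8 reaches half of its change at 51% of that stretch.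

Let us go on toward the product end and look once again at the same two distances, at their bond orders, and at the energy beside them. On that side of the path, at 76% of the stretch of the path in which the bonds change the electronic energy at B3LYP-D3(BJ)/def2-SVP in the gas phase is 17.3 kcal/mol below the complex of the two partners, with C3-C1 at 1.71 Å (bond order 0.88), N2-C8 at 1.91 Å (0.73).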